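How far along its path does the saddle point of this step lie, and where does that place it among steps of its kind?

Let us begin with the groups at the reacting atoms, as the drawing has them: `COc1ccc([C:9](=[O:7])[CH:2]=[C:4]=[O:5])cc1.C[C:10]#[CH:1]>>COc1ccc(-[c:9]2[o:7][c:10](C)[cH:1][c:4](=[O:5])[cH:2]2)cc1`.

As drawn, from left to right, this step is a [4+2] cycloaddition of an alpha-oxoketene with an alkyne to a 4H-pyran-4-one.

Take the alpha-oxoketene `COc1ccc([C:9](=[O:7])[CH:2]=[C:4]=[O:5])cc1` from its aryl end. C9 is a carbonyl carbon: it holds O7 by a double bond, it is joined to C2, and its third neighbour is a benzene ring that carries a methoxy group para to C9. C2 carries one hydrogen and stands between C9 and C4. C4 is the ketene carbon, with double bonds to C2 and to O5 and no hydrogen on it. The atoms O7, C9, C2 and C4 make a chain of four, with O7 at one end and C4 at the other, so these two ends are the atoms that take up the alkyne.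

The alkyne `[CH:1]#[C:10]C` is propyne. Its two reacting carbons differ as drawn: C10 carries a methyl group, and C1 carries a hydrogen.

Two bonds form, O7-C10 and C4-C1, and no bond breaks. O7 therefore ends up on the carbon with the methyl group, and C4 on the carbon with the hydrogen. The triple bond C10-C1 drops to a double bond. C2-C4 drops to a single bond, O7-C9 drops to a single bond, and C9-C2 rises to a double bond.

The product `COc1ccc(-[c:9]2[cH:2][c:4](=[O:5])[cH:1][c:10](C)[o:7]2)cc1` holds a six-membered ring with one oxygen in it. Walking round that ring, one meets O7, C10, C1, C4, C2 and C9, and then O7 again. C4 keeps O5 as its carbonyl oxygen, C9 keeps the aryl group, C10 keeps the methyl group, and C1 and C2 each keep their hydrogen. For your question, the two bonds to watch are O7-C10 and C4-C1.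

Counted from the complex of the two partners, the energies are electronic, at B3LYP-D3(BJ)/def2-SVP in the gas phase; how far a bond has come is measured by the share made of its change in Wiberg bond order from end to end of the path. This step's barrier is 18.2 kcal/mol and its reaction energy -57.6 kcal/mol. The saddle point in numbers: O7-C10 2.33 Å (bond order 0.12) and C4-C1 1.99 Å (bond order 0.39). 24%: so far, on the mean, the two forming bonds have come at the saddle point; over 102 steps of the class, computed alike, the median is 24%, and the middle eight tenths run from 15% to 27%: this step lies inside that span. Of these steps the half with a reaction energy of -58.8 kcal/mol or under has its saddle points at a median of 21%, the other half at 26%: in this class the bonds have come less far at the saddle points of the more downhill steps; this step is of the less downhill half. Over 116 classes computed alike the classes' saddle points lie at a median of 27% in the most downhill third of the classes, by their median reaction energies (-107.7 kcal/mol to -31.9 kcal/mol), of 40% in the middle third and of 51% in the third at the uphill end (-6.0 kcal/mol to +37.8 kcal/mol); this step's class, at -58.8 kcal/mol, stands in the first third; for related steps textbooks know this direction, the more downhill the earlier the saddle point, as the Hammond postulate. Over the steps of this step's class the bond in O7-C10's place is the further along at the saddle point in 0 of every 100, the one in C4-C1's place in 81; in 19 the two are level or no call can be made; in this step C4-C1 is the further along. On a next step of this step's class allow for 9 points to either side of the class's median: eight of ten or more of its steps lie within that; less far the more downhill that next step is.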